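Four alkynes meet one azomethine ylide in this series, and the groups around the reacting atoms can be read directly from the drawing. In `C=C/[CH:7]=[N+:6](/C)[CH2-:1].C[C:5]#[C:8]CO>>C=C[C@@H:7]1[N:6](C)[CH2:1][C:8](CO)=[C:5]1C` the ylide `C=C/[CH:7]=[N+:6](\[CH2-:1])C` carries a formal positive charge on N6 and a formal negative charge on C1. N6 bears a methyl group, C1 is a methylene end, and C7 bears a vinyl group. The alkyne `C[C:5]#[C:8]CO` has its triple bond between C5 and C8, and C5 bears a methyl group in all four members. Two bonds form, C7-C5 and C1-C8, and a five-membered ring closes through C7, N6, C1, C8 and C5, as drawn in the product `C=C[C@H:7]1[C:5](C)=[C:8](CO)[CH2:1][N:6]1C`. In that product C5 and C8 are joined by a double bond, and the double bond between N6 and C7 has become a single bond. In the hydroxymethyl, methylthio and methoxy members the reacting atoms form a ring of five atoms at the transition state.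

What varies is the group on C8, the alkyne carbon that becomes bonded to C1. The four groups fall into two pairs as drawn. In the trifluoromethyl member, `C[C:5]#[C:8]C(F)(F)F`, and in the hydroxymethyl member, a carbon atom is attached to C8. That carbon carries three fluorine atoms in the first case and a hydroxyl group in the second. In the methylthio member, `C[C:5]#[C:8]SC`, sulfur is attached to C8, and in the methoxy member, `CC#COC`, oxygen takes that place.

From these structures alone one would expect the group on C8 to govern the barrier. The forecaster reasoned that the barrier would depend on how well that group pulls electron density out of the triple bond. It thought that a strong inductive acceptor like the trifluoromethyl group would make C8 the electrophilic end of the triple bond, which is probably mistaken, since that group normally makes the far carbon, here C5, the electrophilic end. The forecaster expected that the polarization it had assumed would suit the attack of C1, and that this member would have the lowest barrier. The hydroxymethyl group was thought to be close to neutral, and that member should sit in the middle. The forecaster argued that methylthio and methoxy would both donate into the triple bond and work against the attack of C1. It reasoned that sulfur would donate less effectively than oxygen. The methoxy member should therefore have the highest barrier, with the methylthio member below it.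

For the energies that now enter, the setting, unless another is named: electronic energy, ωB97M-V/def2-TZVP//B3LYP-D3(BJ)/def2-SVP, the gas phase, with a barrier measured from the separated molecules. On the order of the four barriers, the blind forecast that the barriers would rise in the order the trifluoromethyl member, the hydroxymethyl member, the methylthio member and the methoxy member does not hold: in rising order of the barrier in electronic energy above the separated molecules at ωB97M-V/def2-TZVP//B3LYP-D3(BJ)/def2-SVP in the gas phase: the trifluoromethyl member, -4.1 kcal/mol; the methylthio member, -0.8 kcal/mol; the hydroxymethyl member, 1.1 kcal/mol, and the methoxy member, 1.3 kcal/mol, about the same. The series shows a range of 5.4 kcal/mol between the lowest and the highest value of the barrier in electronic energy above the separated molecules at ωB97M-V/def2-TZVP//B3LYP-D3(BJ)/def2-SVP in the gas phase in the series. Next to it stands a range of 5.6 kcal/mol between the lowest and the highest value of the barrier in electronic energy above the separated molecules at B3LYP-D3(BJ)/def2-SVP in the gas phase in the series.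

Does the reaction energy go along with the barrier here? In rising order of the reaction energy in electronic energy between the separate, relaxed molecules of the two sides at ωB97M-V/def2-TZVP//B3LYP-D3(BJ)/def2-SVP in the gas phase: the methoxy member, -89.6 kcal/mol; the trifluoromethyl member, -86.6 kcal/mol; the methylthio member, -82.5 kcal/mol, and the hydroxymethyl member, -82.3 kcal/mol, about the same. Among the four members, in two of the four pairs that differ in both, the lower barrier in electronic energy above the separated molecules at ωB97M-V/def2-TZVP//B3LYP-D3(BJ)/def2-SVP in the gas phase goes with the lower reaction energy between the separate, relaxed molecules of the two sides, in the other two with the higher: the two do not go one way together; in one further pair the barrier differs though the reaction energy does not.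

Next come the transition states. By bond order is meant the Wiberg bond order in the IAO basis, by charge the IAO charge, at B3LYP-D3(BJ)/def2-SVP. In the calculation, the transition state is early in all four members. How far have the new bonds come? The two forming bonds have made 21% of their change in bond order on average at the transition state of the hydroxymethyl member, and the two forming bonds have made 20% of their change in bond order on average at the transition state of the methylthio member. For the remaining pair, the two forming bonds have made 16% of their change in bond order on average at the transition state of the trifluoromethyl member, and the two forming bonds have made 16% of their change in bond order on average at the transition state of the methoxy member. How evenly do the two new bonds change? In rising order of the synchronicity at the transition state: the methoxy member, 0.65; the trifluoromethyl member, 0.78, and the hydroxymethyl member, 0.79, about the same; the methylthio member, 0.85. And the bond lengths at the transition state? In rising order of the length of C1-C8 at the transition state: the methoxy member, 2.30 Å, and the hydroxymethyl member, 2.31 Å, about the same; the methylthio member, 2.37 Å, and the trifluoromethyl member, 2.37 Å, about the same.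

What of the charge on C5 at the transition state? In rising order of the charge on C5 at the transition state: the methoxy member, -0.16 e; the methylthio member, -0.09 e, and the hydroxymethyl member, -0.08 e, about the same; the trifluoromethyl member, -0.01 e. Among the four members, in every pair that differs in both, the lower barrier in electronic energy above the separated molecules at ωB97M-V/def2-TZVP//B3LYP-D3(BJ)/def2-SVP in the gas phase goes with the less negative charge on C5 at the transition state; in one further pair the barrier differs though that charge does not.

Now the charge on C8. In rising order of the charge on C8 at the transition state: the methylthio member, -0.26 e; the trifluoromethyl member, -0.17 e; the hydroxymethyl member, -0.12 e; the methoxy member, 0.08 e. Among the four members, in four of the five pairs that differ in both, the lower barrier in electronic energy above the separated molecules at ωB97M-V/def2-TZVP//B3LYP-D3(BJ)/def2-SVP in the gas phase goes with the more negative charge on C8 at the transition state, in the other one with the more positive.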